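Student: Which bonds have to be made and broken in this step, `COC(=O)C[C@:8]12[N:4]=[N:11][C@H:7]([N:1]=[N:9]1)[C:5](C)=[CH:10]2>>COC(=O)C[c:8]1[n:4][n:11][cH:7][c:5](C)[cH:10]1.[N:1]#[N:9]`?

Tutor: Two bonds have to break, C8-N9 and N1-C7, and each of them joins a bridgehead carbon to one end of the nitrogen bridge N9-N1.

As drawn, from left to right, this step is a retro-Diels-Alder loss of dinitrogen from the bicyclic adduct of an azine and an alkyne.

The reactant, `COC(=O)C[C@:8]12[CH:10]=[C:5](C)[C@H:7]([N:11]=[N:4]1)[N:1]=[N:9]2`, is a single bicyclic molecule in which C8 and C7 are the bridgeheads, linked by three bridges of two atoms each: N9-N1, N11-N4 and C10-C5, all three drawn double. At C8 sits the methylene carbon of the methyl ester side chain, at C7 a hydrogen, and the methyl group sits on C5. On the product side there are two molecules. N1 and N9 stand apart as dinitrogen, `[N:1]#[N:9]`, with N9-N1 drawn triple. The other product, `COC(=O)C[c:8]1[cH:10][c:5](C)[cH:7][n:11][n:4]1`, has a six-membered ring of C8, N4, N11, C7, C5 and C10, with its two nitrogens adjacent, and all six ring bonds are drawn alike, in the aromatic notation. The step joins no pair of atoms that were apart in the reactant: what is new lies in the order of bonds already drawn. C8 and C7 each carry four neighbours in the reactant and three in the product.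

The class is one in which one molecule becomes two; the two reaction energies told here are taken between the separate, relaxed molecules of the two sides, as the product side's energy less the reactant side's; geometries, harmonic frequencies and energies are all computed at B3LYP-D3(BJ)/def2-SVP in the gas phase; each species counts as an ideal gas at 1 atm, 298.15 K; what is called the entropy term is minus the temperature times the change of entropy: plus where entropy is lost, minus where it is gained. A correction of -14.5 kcal/mol leads from this step's reaction energy of -59.5 kcal/mol in electronic energy to -74.0 kcal/mol in free energy. The entropy term alone comes to -13.6 kcal/mol: two molecules move and turn freely where one did, and what was vibration is now free motion; zero-point energy and thermal enthalpy make up the other -0.9 kcal/mol of the correction. Leaving the class aside and counting all 8,900 computed steps in which one molecule becomes two, none larger than 27 non-hydrogen atoms, the median correction is -15.2 kcal/mol, four in five from -17.1 kcal/mol to -13.4 kcal/mol; so the rule by the count of molecules reads, for a step of no known class: its electronic reaction energy less 15.2 kcal/mol, with 1.9 kcal/mol as the margin. That margin comes from the steps counted, most of which lose a small molecule, and does not hold for every class: many steps that split a molecule take off about 18 kcal/mol. Within the class, over 54 counted steps, the correction has its median at -13.4 kcal/mol; -14.3 kcal/mol to -13.1 kcal/mol holds four of five; this step lies under that range. The class's own rule puts the reaction energy in free energy of a further step of the class at its electronic reaction energy less 13.4 kcal/mol, margin 0.9 kcal/mol, and at least four in five of the counted corrections lie that near the median; both margins are on the correction between the two kinds of energy, neither on the level's own error. Here the rule by the count of molecules yields -74.7 kcal/mol and the calculation -74.0 kcal/mol: a gap of 0.7 kcal/mol, inside that rule's margin of 1.9 kcal/mol. The class's rule on this step: -59.5 kcal/mol less 13.4 kcal/mol gives -72.9 kcal/mol, which lies 1.1 kcal/mol from the computed -74.0 kcal/mol, outside the class's margin of 0.9 kcal/mol; here the rule by the count of molecules comes nearer.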